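A: Look at the groups on the reacting atoms in `CC(C)(C)O[C@:7]1(C)[CH2:6][N:3](C)[C:8]1=O>>C[N:3]=[C:8]=O.CC(C)(C)O[C:7](C)=[CH2:6]`. C7 carries a methyl group and a tert-butoxy group, and it is bonded to C6 and to the carbonyl carbon C8. N3 carries a methyl group and joins C8 to the methylene carbon C6. The reactant holds a four-membered ring.

B: And which bonds must change?

A: C7-C8 breaks and C6-N3 breaks. C7-C6 rises to a double bond, and N3-C8 rises to a double bond. As drawn, from left to right, this step is a [2+2] cycloreversion of a beta-lactam to an alkene and an isocyanate.

B: How high is the saddle point of that change? From which point is the height counted? Does the number stay when the level of theory changes while the geometries stay put?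

A: Unless something else is named, an energy here is an electronic energy at ωB97M-V/def2-TZVP on geometries from B3LYP-D3(BJ)/def2-SVP in the gas phase and a barrier is counted from the reactant at its lowest located minimum. On that footing the calculation gives the step a barrier of 60.7 kcal/mol above the reactant at its lowest located minimum, in electronic energy at ωB97M-V/def2-TZVP//B3LYP-D3(BJ)/def2-SVP in the gas phase.

B: Is there another place to count from?

A: The minimum at the reactant end of the path is a starting point of its own. The saddle point has a barrier of 60.7 kcal/mol above the minimum at the reactant end of the path, in electronic energy at ωB97M-V/def2-TZVP//B3LYP-D3(BJ)/def2-SVP in the gas phase.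

B: Now keep the geometries and change the level. What comes out?

A: The barrier in electronic energy above the reactant at its lowest located minimum in the gas phase, always with the saddle point and the minima on both sides as optimised at B3LYP-D3(BJ)/def2-SVP, comes to 59.6 kcal/mol at B3LYP-D3(BJ)/def2-SVP, 56.9 kcal/mol at B3LYP-D3(BJ)/6-31G(d), 60.5 kcal/mol at M06-2X/6-311+G(d,p), 62.4 kcal/mol at ωB97X-D/6-311+G(d,p) and 60.7 kcal/mol at ωB97M-V/def2-TZVP.

B: And each shift against the level of the geometries themselves?

A: Set against B3LYP-D3(BJ)/def2-SVP, B3LYP-D3(BJ)/6-31G(d)//B3LYP-D3(BJ)/def2-SVP lowers the barrier, counted from the reactant at its lowest located minimum, by 2.7 kcal/mol; both barriers are in electronic energy in the gas phase.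

B: The next one?

A: Set against B3LYP-D3(BJ)/def2-SVP, M06-2X/6-311+G(d,p)//B3LYP-D3(BJ)/def2-SVP moves the barrier, counted from the reactant at its lowest located minimum, by 0.9 kcal/mol: the two values count as about the same; both barriers are in electronic energy in the gas phase.

B: And the third?

A: Set against B3LYP-D3(BJ)/def2-SVP, ωB97X-D/6-311+G(d,p)//B3LYP-D3(BJ)/def2-SVP raises the barrier, counted from the reactant at its lowest located minimum, by 2.8 kcal/mol; both barriers are in electronic energy in the gas phase.

B: Where does the step lead?

A: N3 and C8 end up in `CN=C=O`, C6 and C7 in `C=C(C)OC(C)(C)C`. The path shows a reaction energy that comes to 9.2 kcal/mol between the minima at the two ends of the path, in electronic energy at B3LYP-D3(BJ)/def2-SVP in the gas phase. The step has a reaction energy that comes to 10.7 kcal/mol between the minima at the two ends of the path, in electronic energy at ωB97M-V/def2-TZVP//B3LYP-D3(BJ)/def2-SVP in the gas phase.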